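Start with what you can read straight off the drawing: `Brc1ccc([C:8]([CH2:2][CH2:5][CH:1]=[CH2:4])=[CH2:6])cc1>>Brc1ccc([C:8](=[CH2:2])[CH2:6][CH2:4][CH:1]=[CH2:5])cc1`. On C8 sits the benzene ring with its bromine, and C6 is a methylene end joined to C8 by a double bond. C2 and C5 are the two methylene groups of the chain, and C1 and C4 make up the vinyl group at its far end. What has to happen here? C4-C6 forms and C5-C2 breaks. Then C1-C5 and C2-C8 each rise to a double bond, while C4-C1 and C8-C6 drop to a single bond.

The step drawn here, read from left to right, is a Cope rearrangement. The molecules on the two sides of this step are the same, though atoms have changed places: the step is degenerate.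

What would you forecast from the structures alone? The forecaster reasoned that reactant and product had the same connectivity, so it expected the two ends to lie level in energy. For the barrier, the forecaster reasoned from the unsubstituted parent rearrangement. It thought the aryl group on C8 would stabilise the diradicaloid character there, which would lower the barrier. The forecaster judged the bromine too remote to change much. It expected the barrier to sit somewhat below that of the parent.

Now to the calculation. The reacting atoms form a ring of six atoms at the saddle point, a chair. How high is that saddle point? Unless something else is named, an energy here is an electronic energy at ωB97M-V/def2-TZVP on geometries from B3LYP-D3(BJ)/def2-SVP in the gas phase and a barrier is counted from the reactant at its lowest located minimum. The calculation arrives at a barrier of 36.5 kcal/mol at ωB97M-V/def2-TZVP//B3LYP-D3(BJ)/def2-SVP in the gas phase, in electronic energy, above the reactant at its lowest located minimum. The blind forecast of 30.0 kcal/mol for the barrier in electronic energy above the reactant at its lowest located minimum at ωB97M-V/def2-TZVP//B3LYP-D3(BJ)/def2-SVP in the gas phase was 6.5 kcal/mol too low.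

Is there a second place to start the count? You can take a barrier of 36.5 kcal/mol at ωB97M-V/def2-TZVP//B3LYP-D3(BJ)/def2-SVP in the gas phase, in electronic energy, above the minimum at the reactant end of the path.

What happens when you change the level and keep the geometries? With the saddle point and the minima on both sides kept as optimised at B3LYP-D3(BJ)/def2-SVP, the barrier in electronic energy above the reactant at its lowest located minimum in the gas phase comes to 29.9 kcal/mol at B3LYP-D3(BJ)/def2-SVP, 33.9 kcal/mol at ωB97X-D/def2-SVP, 35.1 kcal/mol at ωB97X-D/def2-TZVP and 36.5 kcal/mol at ωB97M-V/def2-TZVP. How big is the shift for the first of the other two levels? Set against B3LYP-D3(BJ)/def2-SVP, ωB97X-D/def2-SVP//B3LYP-D3(BJ)/def2-SVP raises the barrier, counted from the reactant at its lowest located minimum, by 4.0 kcal/mol; both barriers are in electronic energy in the gas phase. And with the other basis set? Set against B3LYP-D3(BJ)/def2-SVP, ωB97X-D/def2-TZVP//B3LYP-D3(BJ)/def2-SVP raises the barrier, counted from the reactant at its lowest located minimum, by 5.2 kcal/mol; both barriers are in electronic energy in the gas phase.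

Where does the step lead? The step has a 0.0 kcal/mol reaction energy at ωB97M-V/def2-TZVP//B3LYP-D3(BJ)/def2-SVP in the gas phase, in electronic energy, between the minima at the two ends of the path. The two species show a 0.0 kcal/mol reaction energy at ωB97M-V/def2-TZVP//B3LYP-D3(BJ)/def2-SVP in the gas phase, in electronic energy, between the reactant and the product, each at its lowest located minimum. The step also shows a 0.0 kcal/mol reaction energy at B3LYP-D3(BJ)/def2-SVP in the gas phase, in electronic energy, between the minima at the two ends of the path. The blind forecast of 0.0 kcal/mol for the reaction energy in electronic energy between the reactant and the product, each at its lowest located minimum at ωB97M-V/def2-TZVP//B3LYP-D3(BJ)/def2-SVP in the gas phase was exactly right, which counts as a hit.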